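The groups at the reacting atoms can be read from the drawing: `C[C:7]1=[CH:2][CH2:12][CH2:13][CH:9]=[C:6]1c1ccccn1.Cl[C:5]#[CH:10]>>C[c:7]1[cH:2][cH:12][cH:13][cH:9][c:6]1-c1ccccn1.Cl[CH:5]=[CH2:10]`. As drawn, from left to right, this step is a transfer of two hydrogens from a cyclohexadiene to an alkyne, drawn as one step. In the cyclohexadiene `C[C:7]1=[CH:2][CH2:12][CH2:13][CH:9]=[C:6]1c1ccccn1`, the six-membered ring holds two neighbouring methylene carbons, C12 and C13, and the hydrogens that react are H12 on C12 and H13 on C13. C12 is bonded to C2 and C13 to C9, and each of these two alkene carbons bears one hydrogen. The double bonds of the ring are C7-C2 and C9-C6, joined through the single bond C6-C7. C7 carries a methyl group; C6 carries a pyridine ring, attached through the carbon next to the ring nitrogen. The alkyne `[CH:10]#[C:5]Cl` has chlorine on C5 and one hydrogen on C10, and C10-C5 is its triple bond. Two bonds break, H12-C12 and C13-H13, and two bonds form, H12-C10 and H13-C5. The hydrogens from the two neighbouring ring carbons thus end on the two carbons of the triple bond, H12 on the carbon that bears hydrogen and H13 on the carbon that bears chlorine. C10-C5 drops to a double bond in chloroethene, `C=CCl`. New in `C[c:7]1[cH:2][cH:12][cH:13][cH:9][c:6]1-c1ccccn1` is the benzene ring: C12-C13, C12-C2, C13-C9 and C6-C7 each gain double-bond character, and C12 and C13 now bear one hydrogen each. Electronic energies in the gas phase, barriers from the separated molecules; both levels on geometries from B3LYP-D3(BJ)/def2-SVP. +10.8 kcal/mol: by so much this step's barrier moves from B3LYP-D3(BJ)/def2-SVP, 22.4 kcal/mol, to ωB97M-V/def2-TZVP, 33.2 kcal/mol. The moves of 46 steps computed alike in its class have the median +11.0 kcal/mol; eight of ten of those steps lie between +10.8 kcal/mol and +11.4 kcal/mol: this step lies at the lower edge of that span. Take what B3LYP-D3(BJ)/def2-SVP gives for the barrier of a next step computed alike, add the class's median, and the result estimates the ωB97M-V/def2-TZVP barrier within an allowance of 0.4 kcal/mol: of the steps counted, eight of ten or more bear that out. If nothing is added, this step's barrier at B3LYP-D3(BJ)/def2-SVP is 10.8 kcal/mol off the one at ωB97M-V/def2-TZVP; the median puts the sum at 33.4 kcal/mol, a distance of 0.2 kcal/mol: within the allowance. The 46 steps counted include this step.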